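`CCC(=O)[C@:6](C)([CH2:9][CH:1]=[CH2:8])[CH:5]=[CH2:4]>>CCC(=O)/[C:6](C)=[CH:5]\[CH2:4][CH2:8][CH:1]=[CH2:9]`

`C[C@@:6](c1cccnc1)([CH2:9][CH:1]=[CH2:8])[CH:5]=[CH2:4]>>C/[C:6](c1cccnc1)=[CH:5]/[CH2:4][CH2:8][CH:1]=[CH2:9]`

One class holds both reactions shown: taken from left to right as drawn, either one is a Cope rearrangement.

Notes to self on this pair. Same in both members: six labelled carbons, C1, C4, C5, C6, C8 and C9, and a methyl group on C6. On the left-hand side of each member stands one molecule with an open-chain diene unit and C6 as a quaternary carbon. Besides the methyl group, C6 carries the varied group, a vinyl unit through C5 with C4 at its end, and an allyl unit through C9 with C8 at its end. On the right-hand side stands one isomer of that molecule. C8-C4 forms and C9-C6 breaks. C1-C9 rises to a double bond, and so does C6-C5. C8-C1 drops to a single bond, and so does C5-C4. The chain now runs C6, C5, C4, C8, C1, C9, with C9 at the alkene end. The one changed group is on C6: the propanoyl member has a propanoyl group, bonded through its carbonyl carbon, and the 3-pyridyl member has a 3-pyridyl ring, bonded through a ring carbon. On the left-hand side it sits on the atom whose bond to C9 breaks. On the right-hand side it sits on that same atom, now an alkene carbon.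

Reaction energies are ranked with their signs, the more negative being the lower, and not ranked at 1.0 kcal/mol or less apart; the four numbers rest on the structures optimised at B3LYP-D3(BJ)/def2-SVP, on which the harmonic frequencies are computed at the same level; the level B3LYP-D3(BJ)/def2-SVP and the gas phase are common to the four reaction energies; either member's reaction energy is a difference between the reactant and the product, each at its lowest located minimum: right-hand side less left-hand side; each free energy is that of ideal gases at 1 atm and 298.15 K.

In electronic energy, -4.6 kcal/mol is computed as the reaction energy of the propanoyl member, -6.1 kcal/mol as that of the 3-pyridyl member: the 3-pyridyl member is lower in reaction energy by 1.5 kcal/mol.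

The reaction energies in free energy are -4.3 kcal/mol (the propanoyl member) and -7.0 kcal/mol (the 3-pyridyl member): a difference of 2.7 kcal/mol, and the 3-pyridyl member lies lower.

Run the 3-pyridyl member's reaction forwards and the propanoyl member's backwards, on paper: the energy of that exchange is the 3-pyridyl member's reaction energy less the propanoyl member's.

From electronic energy to free energy, +0.3 kcal/mol is the shift of the propanoyl member's reaction energy and -0.9 kcal/mol that of the 3-pyridyl member's: the difference goes from -1.5 kcal/mol to -2.7 kcal/mol, a change of 1.2 kcal/mol.

For 218 pairs from 172 reactions of the class, signs aside, the median is 0.6 kcal/mol for a reaction energy's shift and 0.7 kcal/mol for a difference's change, and 1.1 kcal/mol bounds the change in eight pairs out of ten; a lower member is named in electronic energy in 157 pairs; in free energy that member stays lower in 135, gives way in none, and the call is too close in 22; this pair was itself counted.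

Given a further pair from this class, the difference in electronic energy is kept as the estimate in free energy, with 1.1 kcal/mol either way covering eight cases out of ten; the lower member stays the lower in 135 of 157 pairs that can be ranked; in this class one reaction energy alone shifts no more than a difference changes: 0.6 kcal/mol against 0.7 kcal/mol in the median; whether the harmonic treatment is right in itself, these counts do not say.

This pair: a change of 1.2 kcal/mol in the difference, outside the 1.1 kcal/mol that covers eight pairs in ten; in electronic energy as in free energy, the lower reaction energy belongs to the 3-pyridyl member.

How often such an estimate holds was counted on some computed cases of the class; for further cases it may hold less often.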